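`C=C/[CH:4]=[CH:3]\[CH:8]=[CH:2]/[CH2:9]C(F)(F)F>>C=C[CH2:4]/[CH:3]=[CH:8]\[CH:2]=[CH:9]\C(F)(F)F`

`C=C/[CH:4]=[CH:3]\[CH:8]=[CH:2]/[CH2:9]OC(C)(C)C>>C=C[CH2:4]/[CH:3]=[CH:8]\[CH:2]=[CH:9]\OC(C)(C)C`

One class holds both reactions shown: taken from left to right as drawn, either one is a [1,5]-sigmatropic hydrogen shift.

One group is exchanged between the two structures: the trifluoromethyl member has a trifluoromethyl group on C9, and the tert-butoxy member has a tert-butoxy group there, joined to C9 through its oxygen. On the left-hand side of each reaction stands an open chain of seven carbons with three double bonds: a vinyl end on C4, then C3-C4 and C2-C8 as double bonds, and C9 as a saturated carbon that holds H9. On the right-hand side stands an isomer in which C4 is the saturated carbon, holding the former H9, and the vinyl end sits on it. For both members the new bond is H9-C4, and H9-C9 is lost. In the chain, C9-C2 rises to a double bond and C8-C3 rises to a double bond, while C2-C8 drops to a single bond and C3-C4 drops to a single bond. The changed group sits directly on C9 on each side, an atom whose bonds change. On the left-hand side C9 carries the group, H9 and a second hydrogen; on the right-hand side it carries the group and one hydrogen, with its double bond to C2. Three carbons, C2, C8 and C3, separate C9 from C4.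

Gas phase and electronic energy are common to the four reaction energies; two reaction energies within 1.0 kcal/mol of each other are too close to call; otherwise the more negative one is named as the lower; reactants and products keep the structures optimised at B3LYP-D3(BJ)/def2-SVP, at whichever level their energy is computed; one definition serves both members: right-hand side less left-hand side, taken between the reactant and the product, each at its lowest located minimum.

For the reaction energy at B3LYP-D3(BJ)/def2-SVP the calculation returns 7.8 kcal/mol for the trifluoromethyl member and -0.9 kcal/mol for the tert-butoxy member, so that the tert-butoxy member lies 8.7 kcal/mol lower.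

At B3LYP-D3(BJ)/def2-TZVP the trifluoromethyl member shows a reaction energy of 7.1 kcal/mol, the tert-butoxy member one of -1.2 kcal/mol; the two differ by 8.3 kcal/mol, with the tert-butoxy member the lower.

Run the tert-butoxy member's reaction forwards and the trifluoromethyl member's backwards, on paper: the energy of that exchange is the tert-butoxy member's reaction energy less the trifluoromethyl member's.

The shifts from B3LYP-D3(BJ)/def2-SVP to B3LYP-D3(BJ)/def2-TZVP are -0.7 kcal/mol (the trifluoromethyl member) and -0.3 kcal/mol (the tert-butoxy member); the difference between the two changes by 0.4 kcal/mol, from -8.7 kcal/mol to -8.3 kcal/mol.

From 105 reactions of this class 146 pairs were formed and counted: by size, reaction energies shift by 0.4 kcal/mol in the median and differences change by 0.3 kcal/mol; eight in ten differences change by no more than 0.6 kcal/mol; 81 pairs can be ranked at B3LYP-D3(BJ)/def2-SVP, and at B3LYP-D3(BJ)/def2-TZVP the ranking is unchanged in 66, reversed in none and lost, as too close, in 15; this pair was itself counted.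

If the pair is a new one of this class, the difference at B3LYP-D3(BJ)/def2-SVP is kept as the estimate at B3LYP-D3(BJ)/def2-TZVP, with 0.6 kcal/mol either way covering eight cases out of ten; the lower member stays the lower in 66 of 81 pairs that can be ranked; single reaction energies are shifted more, but less than twice as much: 0.4 kcal/mol against 0.3 kcal/mol in the median; what is measured is the change of level, not the error of either level.

Carried over unchanged, this pair's difference would be off by 0.4 kcal/mol, within the 0.6 kcal/mol allowed; at B3LYP-D3(BJ)/def2-SVP as at B3LYP-D3(BJ)/def2-TZVP, the lower reaction energy belongs to the tert-butoxy member.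

How often such an estimate holds was counted on some computed cases of the class; for further cases it may hold less often.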